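`C[Si:1](C)(C)[N:3](c1cccc(Cl)c1)[CH:9]=[O:4]`

Start at N3, the nitrogen in the middle of the reactant: it carries three groups, a trimethylsilyl group through Si1, a meta-chlorophenyl ring, and a formyl group through C9. The step as drawn, with labels on the reacting atoms: `C[Si:1](C)(C)[N:3](c1cccc(Cl)c1)[CH:9]=[O:4]>>C[Si:1](C)(C)[O:4]/[CH:9]=[N:3]/c1cccc(Cl)c1`. As drawn, from left to right, this step is a 1,3-shift of a silyl group from nitrogen to oxygen. The reactant is a formamide, and its nitrogen bears no hydrogen. Si1 has four neighbours: three methyl groups and N3. C9 has three: one hydrogen, N3, and O4, with a double bond drawn to O4. O4 is bonded to C9 alone in the reactant, a terminal oxygen. The chlorine sits on the ring, meta to the ring carbon attached to N3, and it is none of the reacting atoms. The chain Si1, N3, C9, O4 holds the four reacting atoms, with silicon at one end and oxygen at the other. The methyl groups, the ring, the chlorine and the hydrogen on C9 stay attached as they are on both sides of the arrow. Reactant and product are neutral isomers: nothing enters, nothing leaves, and each side is one molecule. Now the bonds. Si1-N3 breaks and Si1-O4 forms, and silicon now bears O4 in place of N3. N3-C9 rises to a double bond and C9-O4 drops to a single bond. In the product O4 bridges Si1 and C9, C9 bears its hydrogen, and N3 has the aryl ring as its one other neighbour beside C9. Barriers from the reactant at its lowest located minimum, in electronic energy, in the gas phase, on geometries optimised at B3LYP-D3(BJ)/def2-SVP. This step's barrier reads 20.1 kcal/mol at B3LYP-D3(BJ)/def2-SVP and 18.6 kcal/mol at ωB97M-V/def2-TZVP, a move by -1.5 kcal/mol. In its class, 92 steps computed alike, the same change comes to -2.1 kcal/mol in the median and to between -3.6 kcal/mol and -1.5 kcal/mol in eight of ten: this step lies at the upper edge of that span. For a next step of this class computed alike: add the class's median to the barrier at B3LYP-D3(BJ)/def2-SVP and allow for 1.5 kcal/mol: in eight of ten or more of these steps the sum lay that near the barrier at ωB97M-V/def2-TZVP. On this step itself 20.1 kcal/mol with the median added gives 18.0 kcal/mol, 0.6 kcal/mol from the 18.6 kcal/mol at ωB97M-V/def2-TZVP: within that allowance; taken as it is, the barrier at B3LYP-D3(BJ)/def2-SVP misses that at ωB97M-V/def2-TZVP by 1.5 kcal/mol; this step is itself among the 92 steps counted.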